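How high is the barrier of this step, and what should I allow for on a next step of its kind?

Start from what sits at the reacting atoms in the drawing: `C1=C[C@H]2[NH:6][C@H:9]2C1>>C1=C[C@H]2[NH2+:6][C-:9]2C1`. In this step, as in every member of its class, a hydrogen-nitrogen bond forms and a carbon-hydrogen bond breaks; the members are steps that start from one molecule, all from two public data sets and recomputed here. For the class it counts which bonds change and which of them share an atom, nothing else in the molecule; no member has more than 9 non-hydrogen atoms.

Look at C9 on the left. It bears H9 and three further neighbours: N6, a second ring-fusion carbon and a methylene carbon. N6 bears a hydrogen of its own besides its two carbon neighbours, C9 and that second ring-fusion carbon. The reactant is one neutral molecule of two fused rings: a three-membered ring of one nitrogen and two carbons shares a carbon-carbon edge with a five-membered ring of carbons alone. One end of the carbon-carbon double bond in that five-membered ring is bonded to the methylene carbon, the other end to the second ring-fusion carbon. H9 passes between two directly bonded atoms, from C9 to N6. The C9-H9 bond breaks. The N6-H9 bond forms. What is new in the product is a second hydrogen on N6, which now carries a formal positive charge, and a formal negative charge on C9, which now bears three bonds: to N6, to the second ring-fusion carbon and to the methylene carbon.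

Counted from the minimum at the reactant end of the path: electronic energies, gas phase, geometries from B3LYP-D3(BJ)/def2-SVP throughout. This step's barrier is 66.5 kcal/mol at B3LYP/def2-SVP and 66.4 kcal/mol at B3LYP-D3(BJ)/def2-SVP: it moves by -0.1 kcal/mol. Among the 223 steps of its class computed alike the median move is -0.2 kcal/mol; between -0.6 kcal/mol and +0.2 kcal/mol lie eight of ten: this step lies inside that span. In the median the class hardly moves, by -0.2 kcal/mol: what matters is the allowance; take the barrier at B3LYP/def2-SVP of a next step computed alike and add the median of its class; the barrier at B3LYP-D3(BJ)/def2-SVP should lie within 0.4 kcal/mol of that: in the class itself that held for eight of ten or more of the steps. This step's own barriers, 66.5 kcal/mol at B3LYP/def2-SVP and 66.4 kcal/mol at B3LYP-D3(BJ)/def2-SVP, differ by 0.1 kcal/mol; the sum with the median, 66.3 kcal/mol, is 0.1 kcal/mol off, within the allowance. This step is one of the 223 steps counted.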